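`Fc1ccccc1S[C:2]([O:3][CH2:9][CH:8]=[CH2:7])=[S:1]`

The bond to make is S1-C7 and the bond to break is O3-C9, and you can read both off the reaction as drawn: `Fc1ccccc1S[C:2]([O:3][CH2:9][CH:8]=[CH2:7])=[S:1]>>Fc1ccccc1S[C:2](=[O:3])[S:1][CH2:7][CH:8]=[CH2:9]`. As drawn, from left to right, this step is a concerted [3,3] rearrangement of an O-allylic thiono compound to the S-allylic thiolo compound.

What are you looking at on the left? C2 carries S1 by a double bond, O3 by a single bond, and a third substituent: a sulfur atom bearing a benzene ring, with fluorine on the ring carbon next to the one that holds this sulfur. O3 carries a chain of three carbons. C9 is the methylene group bound to O3, C8 bears one hydrogen, and C7 is the terminal methylene group, double-bonded to C8.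

And what is new on the right? S1 now bears C7 as a methylene group. S1-C2 drops to a single bond, and C2-O3 rises to a double bond. C8-C7 drops to a single bond, and C9-C8 rises to a double bond, which makes C9 the terminal methylene group.

How do the reacting atoms lie at the saddle point? S1, C2, O3, C9, C8 and C7 form a ring of six atoms there, in a chair.

The geometries come from B3LYP-D3(BJ)/def2-SVP; the barriers, electronic energies in the gas phase, count from the reactant at its lowest located minimum. -1.3 kcal/mol: by so much this step's barrier moves from M06-2X/def2-TZVP, 29.7 kcal/mol, to ωB97M-V/def2-TZVP, 28.4 kcal/mol. Of its class 201 steps are computed alike: for them that move has a median of -1.1 kcal/mol, and eight of ten lie between -1.5 kcal/mol and -0.6 kcal/mol: this step lies inside that span. For a next step computed alike expect the barrier at ωB97M-V/def2-TZVP within 0.5 kcal/mol of its barrier at M06-2X/def2-TZVP plus the class's median: eight of ten or more of the counted steps lay inside. With nothing added this step's barrier at M06-2X/def2-TZVP lies 1.3 kcal/mol from the one at ωB97M-V/def2-TZVP; the class's median brings it to 28.6 kcal/mol, which is 0.2 kcal/mol off: within the allowance. This step is itself among the 201 steps counted.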